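Question: in the step `[H]/N=[C:8](/ON)[C:7](=[O:9])[NH:3]N>>[O+:9]#[C-:7].[H]/N=[C:8](/ON)[NH:3]N`, which bonds change between which atoms, and where does the barrier stand among the steps of its class?

As drawn, the reacting atoms lie along a chain, C8, C7 and N3, with O9 doubly bonded to the middle atom. C7 is thus a carbonyl carbon, flanked by C8 on one side and N3 on the other. C8 carries a doubly bonded nitrogen with one hydrogen on it, and a singly bonded oxygen that ends in an amino group. N3 carries one hydrogen and an amino group of its own, which makes the end of the chain a hydrazide. What is called its class here: steps of two public data sets, computed anew, whose bonds form, break and change in order between the same elements and in the same pattern as this one's.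

The reactant is one open-chain molecule with no ring, and the step splits it into two molecules. Two bonds break, C7-C8 and N3-C7, and one bond forms, N3-C8. C7 takes part in three of the four bonds that change, while N3 and C8 each take part in two. C7-O9, a double bond in the reactant, is drawn as a triple bond in the carbon monoxide that is released, with a formal negative charge on C7 and a formal positive charge on O9. At the saddle point N3, C7 and C8 form a three-membered ring, and C7-O9 lies outside that ring. In the other product, C8 bears N3 directly, next to its imine nitrogen and its oxygen, and N3 keeps its hydrogen and its amino group. No hydrogen changes place in the step as drawn.

The geometries come from B3LYP-D3(BJ)/def2-SVP; the barriers, electronic energies in the gas phase, count from the minimum at the reactant end of the path.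

Between M06-2X/def2-TZVP and ωB97M-V/def2-TZVP this step's barrier moves by -0.1 kcal/mol: from 90.1 kcal/mol to 90.0 kcal/mol.

Among the 58 steps of its class computed alike the median move is +0.1 kcal/mol; between -0.9 kcal/mol and +0.8 kcal/mol lie eight of ten: this step lies inside that span.

A small median move, +0.1 kcal/mol: what counts on a next step of this class computed alike is the allowance, 1.0 kcal/mol around the barrier at M06-2X/def2-TZVP with the median added: it held in eight of ten or more of these steps.

For this step too the sum came within the allowance: 90.2 kcal/mol, 0.2 kcal/mol from its barrier at ωB97M-V/def2-TZVP; taken as it is, the barrier at M06-2X/def2-TZVP misses that at ωB97M-V/def2-TZVP by 0.1 kcal/mol; this step is itself among the 58 steps counted.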